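`CC(=O)[N-:1][N+:3](C)=[CH2:9].CC(=O)O[CH:4]=[CH2:7]`

An acetyl group sits on N1 and a methyl group on N3 in `CC(=O)[N-:1][N+:3](C)=[CH2:9]`, where N1 has a formal negative charge, N3 has a formal positive charge, and N3 is double-bonded to the methylene carbon C9. In `CC(=O)O[CH:4]=[CH2:7]`, an acetoxy group and one hydrogen sit on C4, which is double-bonded to the methylene carbon C7. The reaction as drawn is `CC(=O)[N-:1][N+:3](C)=[CH2:9].CC(=O)O[CH:4]=[CH2:7]>>CC(=O)O[C@H:4]1[CH2:9][N:3](C)[N:1](C(C)=O)[CH2:7]1`. As drawn, from left to right, this step is a 1,3-dipolar cycloaddition of an azomethine imine to an alkene. Two bonds form in this step: C9-C4 forms between the methylene carbon of the dipole and the acetoxy-bearing carbon, and N1-C7 forms between the acetyl-bearing nitrogen and the methylene carbon of the alkene. C9-N3 drops to a single bond, and C4-C7 drops to a single bond. New in `CC(=O)O[C@H:4]1[CH2:9][N:3](C)[N:1](C(C)=O)[CH2:7]1` is a five-membered ring with two adjacent nitrogens, in which C4 is a stereocentre drawn with one configuration and bears the acetoxy group, C9 and C7. N1 now bears the acetyl group, N3 and C7; N3 bears the methyl group, N1 and C9, and both nitrogens are neutral. In this class two molecules meet at the saddle point; level, geometries and harmonic frequencies: B3LYP-D3(BJ)/def2-SVP, gas phase; both barriers count from the separated molecules. A barrier with zero-point energy is the electronic barrier plus the change in the energy that vibrations retain at absolute zero. +1.4 kcal/mol: that is the correction of this step, whose barrier is 6.1 kcal/mol in electronic energy and 7.5 kcal/mol with zero-point energy. The class is counted over 101 steps: their median correction is +1.5 kcal/mol, and four in five of them fall between +1.2 kcal/mol and +1.7 kcal/mol; the step told here lies inside that range. For a further step of the class: its electronic barrier plus 1.5 kcal/mol, margin 0.3 kcal/mol: enough in at least four of five counted steps. Applied here the rule yields 7.6 kcal/mol, the calculation 7.5 kcal/mol; that leaves 0.1 kcal/mol, which is inside the margin.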